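In `CC[C:1]#[N+:6][N-:9]C` an ethyl group sits on C1 and a methyl group on N9, with N6 between these two atoms; in `C[C:3]#[C:5]Br` a methyl group sits on C3 and a bromine atom on C5. These two molecules give `CC[c:1]1[n:6][n:9](C)[c:5](Br)[c:3]1C`, a pyrazole. As drawn, from left to right, this step is a 1,3-dipolar cycloaddition of a nitrile imine to an alkyne. The nitrile imine is drawn with a triple bond C1-N6, a positive formal charge on N6 and a negative formal charge on N9. The alkyne has its triple bond at C3-C5, and neither of these carbons bears a hydrogen. Two bonds form: C1-C3 links the carbon bearing the ethyl group to the carbon bearing the methyl group, and N9-C5 links the methylated nitrogen to the carbon bearing bromine. The five ring atoms of the product are C1, N6, N9, C5 and C3. There C1-N6 is drawn as a double bond, and C3-C5 is drawn as a double bond too. N9 has three neighbours in the product, namely N6, C5 and its methyl carbon, and both formal charges are gone. A solvent model enters by single points alone, on the geometries optimised in the gas phase; barriers are heights above the separated molecules; one level serves throughout, B3LYP-D3(BJ)/def2-SVP, and the energies are electronic. This step has a barrier of 5.7 kcal/mol in the gas phase and one of 6.3 kcal/mol in a conductor-like polarizable continuum model of toluene: the change of medium shifts the barrier by +0.6 kcal/mol. Looking at all 341 counted steps of this class, the shifts centre on a median of +1.2 kcal/mol, with eight of ten inside +0.8 kcal/mol to +1.7 kcal/mol; this step belongs to those counted and lies below that span. Should a further step of the class come up, add 1.2 kcal/mol to its barrier in the gas phase to estimate the one in the conductor-like model of toluene; that estimate has a margin of 0.5 kcal/mol, the farthest that the span runs from its median; what the margin covers is the shift's spread among the counted steps, not a model's error. This step's barrier by the rule is 5.7 kcal/mol plus 1.2 kcal/mol, which is 6.9 kcal/mol; computed in the conductor-like model of toluene, the barrier is 6.3 kcal/mol; the two lie 0.6 kcal/mol apart, outside the margin; with nothing added the gap would be the same, 0.6 kcal/mol.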